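Start with what sits on the reacting centres in this step: `C[C:8](C#N)=[N+:1]=[N-:6].C1CC[C:4](=[S:5])C1>>C[C@@:8]1(C#N)[N:1]=[N:6][C:4]2(CCCC2)[S:5]1`. Take the diazo end of the drawing. C8 carries a methyl group and a cyano group, and it is joined to N1, which in turn is joined to the terminal N6. The formal plus stands on N1 and the formal minus on N6. Now the other molecule: it is a ring of five carbon atoms. Its C4 is doubly bonded to S5, and a ring methylene group stands on each side of C4. Partner A is `C[C:8](C#N)=[N+:1]=[N-:6]`, which bears N1, N6 and C8, and partner B is `[S:5]=[C:4]1CCCC1`, which bears C4 and S5.

The step drawn here, read from left to right, is a 1,3-dipolar cycloaddition of a diazo compound to a thiocarbonyl group.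

What has to change? Look at the product and you see that C8 must bond to S5 and N6 must bond to C4, so two bonds form, C8-S5 and N6-C4. With N1 between C8 and N6, that closes a new ring of five atoms: C8, N1, N6, C4 and S5. C8-N1 drops to a single bond, and S5-C4 drops to a single bond. The drawing shows N1-N6 as a double bond on both sides. So what does the structure at the top of the path look like, and what does reaching it cost?

Go to the transition state. The optimised structure has 2.46 Å for C8-S5 and 2.17 Å for N6-C4 at the transition state. For scale, take the finished ring, with C8-S5 measuring 1.84 Å at the product end of the path and N6-C4 measuring 1.48 Å. What moves at this saddle point? The calculation finds a single imaginary frequency of 355i cm-1, and N6-C4 makes up 65% of the stretching of the two forming bonds in the imaginary mode.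

Now for bond orders: the bond orders are of Wiberg's kind, in the IAO basis and the charges are IAO charges. Which of the two new bonds has come further? You can read it straight away: the bond order of C8-S5 at the transition state, 0.32, and that of N6-C4, 0.34, are about the same, and at the transition state, N6-C4 and C8-S5 are about equally far along. Do they form in sequence? Here, along the path N6-C4 and C8-S5 change together, and the path has a single stage. What about the bonds already in place? At the saddle point you find a bond order of 1.23 for C8-N1 at the transition state, a bond order of 1.50 for S5-C4 and a bond order of 2.27 for N1-N6. Where between the two ends are we? The two forming bonds have made 34% of their change in bond order on average, and this is an early transition state.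

Which partner gives electrons? Partner A has given up 0.09 e of charge at the transition state, and partner B has taken up 0.09 e of charge at the transition state.

Now the energies. What follows is electronic energy at B3LYP-D3(BJ)/def2-SVP in the gas phase wherever nothing else is named, with each barrier counted from the complex of the two partners. How high is the climb? The calculation gives a barrier of 14.6 kcal/mol in electronic energy above the complex of the two partners at B3LYP-D3(BJ)/def2-SVP in the gas phase. And what does it cost to bend each partner into shape? The electronic distortion energy of partner B at B3LYP-D3(BJ)/def2-SVP in the gas phase, 6.1 kcal/mol, is smaller than that of partner A, 17.3 kcal/mol. Against that distortion stands an electronic interaction energy of -18.2 kcal/mol between the two distorted partners at the transition state at B3LYP-D3(BJ)/def2-SVP in the gas phase. Where does the step end? The path closes with a reaction energy in electronic energy between the minima at the two ends of the path at B3LYP-D3(BJ)/def2-SVP in the gas phase that comes to -15.6 kcal/mol. With the geometries unchanged, a better level, ωB97M-V/def2-TZVP, gives this step a reaction energy of -24.6 kcal/mol.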